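The question: for the step `CC(C)(C)OC(=O)[CH:3]=[CH2:7].FC(F)(F)[C:6](=[O:5])[O:10][OH:1]>>CC(C)(C)OC(=O)[C@@H:3]1[CH2:7][O:1]1.FC(F)(F)[C:6]([OH:5])=[O:10]`, how high is the barrier and what does the transition state look like?

The forecaster could see the drawn structures, the bonds that change, the level, the medium and the question, and it could see no number of the calculation. The step drawn here, read from left to right, is an epoxidation of an alkene by a peracid (the Prilezhaev reaction). Partner A is `[CH2:7]=[CH:3]C(=O)OC(C)(C)C`, which bears C3 and C7, and partner B is `[O:5]=[C:6]([O:10][OH:1])C(F)(F)F`, which bears O1, O5, C6, H1 and O10.

The drawing settles the bookkeeping. In partner A, C3 carries the ester group and C7 is the methylene end of the double bond. In partner B, O1 bears H1 and is joined to O10, O10 is joined to C6, and C6 carries O5 as its carbonyl oxygen beside the trifluoromethyl group. The bonds C7-O1 and C3-O1 form, so O1 bridges the two alkene carbons. H1-O5 forms in the same step, while O1-H1 and O1-O10 break. Three bonds form and two break. C7-C3 drops to a single bond, O10-C6 rises to a double bond and C6-O5 drops to a single bond. One product is `CC(C)(C)OC(=O)[C@@H]1CO1`, whose ring holds three atoms: two carbons and one oxygen. The other product is `O=C(O)C(F)(F)F`.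

The forecaster reasoned that the ester on C3 would pull density out of the double bond and would raise the barrier. It reasoned that the trifluoromethyl group on C6 would make partner B a stronger electrophile and would lower the barrier. The forecaster concluded that these two effects would balance, and it guessed one figure for the barrier. Positive character at C3 would sit next to the ester, the forecaster argued, and the oxygen should therefore lean toward C7. It expected C7-O1 to be the shorter forming bond, and it guessed a length for that bond. The forecaster reasoned that the proton transfer would trail the oxygen transfer. H1 should stay bound to O1 and should engage O5 only in part, and the forecaster guessed a length for H1-O5 from that. It expected O1-O10 to be partly stretched and the new carbon-oxygen bonds to be still long. The forecaster concluded that the transition state would be central.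

How high is the climb? Unless the sentence names something else, read every energy as electronic energy at ωB97X-D/def2-SVP on geometries from B3LYP-D3(BJ)/def2-SVP in the gas phase and every barrier as measured from the complex of the two partners. The calculation arrives at a barrier that comes to 23.9 kcal/mol above the complex of the two partners, in electronic energy at ωB97X-D/def2-SVP//B3LYP-D3(BJ)/def2-SVP in the gas phase. The blind forecast of 18.0 kcal/mol for the barrier in electronic energy above the complex of the two partners at ωB97X-D/def2-SVP//B3LYP-D3(BJ)/def2-SVP in the gas phase lies 5.9 kcal/mol under the calculated value. Across the whole step comes a reaction energy that comes to -65.3 kcal/mol between the minima at the two ends of the path, in electronic energy at ωB97X-D/def2-SVP//B3LYP-D3(BJ)/def2-SVP in the gas phase.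

Now the geometry of the saddle point, bond by bond, beginning with the new bond at the methylene end. The optimised structure has C7-O1 measuring 1.99 Å at the transition state. The forecast of 2.00 Å for C7-O1 is 0.01 Å longer than the calculated value and counts as a hit. For the second new carbon-oxygen bond, C7-O1 at the transition state, 1.99 Å, is shorter than C3-O1, 2.17 Å. The finished ring has C7-O1 measuring 1.42 Å at the product end of the path and C3-O1 measuring 1.43 Å.

The proton's side of the structure comes next, where the geometry shows H1-O5 measuring 1.76 Å at the transition state. The forecast of 1.35 Å for H1-O5 is 0.41 Å shorter than the calculated value. For comparison, O1-H1 at the transition state, 1.00 Å, is shorter than H1-O5, 1.76 Å, and the reactant end has O1-H1 measuring 0.99 Å at the reactant end of the path. For the oxygen-oxygen bond the path runs from O1-O10 measuring 1.43 Å to O1-O10 measuring 1.82 Å at the transition state.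

Which way does charge travel between the partners? Bond orders are Wiberg bond orders in the IAO basis and charges are IAO charges, at B3LYP-D3(BJ)/def2-SVP. Partner A has given up 0.30 e of charge at the transition state, and partner B has taken up 0.30 e of charge at the transition state. One atom of partner B is worth reading at both ends: the path runs from O10 with a charge of -0.13 e at the reactant end of the path to O10 with a charge of -0.30 e at the transition state. The frontier orbitals stand beside this, since the gap from the HOMO of partner B to the LUMO of partner A at B3LYP-D3(BJ)/def2-SVP, 7.3 eV, is larger than the gap from the HOMO of partner A to the LUMO of partner B at B3LYP-D3(BJ)/def2-SVP, 5.7 eV.

How far have the bonds come at the saddle point? On the carbon side, C7-O1 has covered 38% of the way to its product bond order at the transition state, and C3-O1 has covered 29% of the way to its product bond order. O1-O10 has covered 46% of the way to its product bond order. On the proton's side, H1-O5 has covered 10% of the way to its product bond order, and O1-H1 has covered 6% of the way to its product bond order. Elsewhere in the structure stand a bond order of 1.50 for C7-C3, a bond order of 1.34 for O10-C6 and a bond order of 1.62 for C6-O5. As for the course of the path, along the path the bonds change in one stage, and along the path O1-O10 changes before H1-O5. The several forming and breaking bonds have made 26% of their change in bond order on average at the transition state, with a synchronicity of 0.65 at the transition state. The blind forecast that the transition state would be central does not hold: this is an early transition state.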